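`C[C:3](=O)[O:5]/[N:4]=[CH:7]\C`

Read off the drawing, an acetyl group sits on O5, and a methyl group and one hydrogen sit on C7, the carbon at the other end of the double bond from N4: `C[C:3](=O)[O:5]/[N:4]=[CH:7]\C>>C[C:3](=O)/[N+:4]([O-:5])=[CH:7]/C`. What changes in this step is this: a carbon-nitrogen bond forms and a carbon-oxygen bond breaks; the class of this step holds steps that start from one molecule, taken from two public data sets and computed anew, that share one pattern of such changes with it. In the steps of one class the same bonds change and the same ones share an atom; the members have at most 10 non-hydrogen atoms.

The starting molecule is the acetate ester of acetaldehyde oxime, an open chain whose backbone runs from C7 through N4 and O5 to C3. C3 is the carbonyl carbon of the acetyl group, with its own methyl group and a carbonyl oxygen as neighbours, and O5 as the third. N4 has two neighbours, C7 through the double bond and O5 through a single bond. O5 links N4 to C3, and no atom of the reactant carries a formal charge. Both sides of the reaction hold the same atoms, so this is an isomerisation of one molecule, with no partner and no ring in either drawing. The acetyl group moves from oxygen to the neighbouring nitrogen: C3-O5 breaks, and C3-N4 forms as a new bond. The product is a nitrone: N4 now bears the acetyl group, O5 and C7 with a formal positive charge, and O5, bound to N4 alone, bears a formal negative charge.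

Both barriers are electronic energies in the gas phase, counted from the minimum at the reactant end of the path, on geometries from B3LYP-D3(BJ)/def2-SVP. At B3LYP/def2-SVP this step's barrier is 39.2 kcal/mol, at B3LYP-D3(BJ)/def2-SVP 39.4 kcal/mol: a move by +0.2 kcal/mol. Of its class 120 steps are computed alike: for them that move has a median of -0.8 kcal/mol, and eight of ten lie between -1.8 kcal/mol and -0.2 kcal/mol: this step lies over the upper end of that span. A median move of -0.8 kcal/mol is less than the scatter around it: the allowance counts for more than the median; what carries over to a next step computed alike is the barrier at B3LYP/def2-SVP plus the class's median, with an allowance of 1.0 kcal/mol, as an estimate of the barrier at B3LYP-D3(BJ)/def2-SVP: eight of ten or more of the counted steps lay inside. Left as it stands, this step's 39.2 kcal/mol at B3LYP/def2-SVP lies 0.2 kcal/mol from its barrier at B3LYP-D3(BJ)/def2-SVP; the sum with the median, 38.4 kcal/mol, is 1.0 kcal/mol off, within the allowance; for this one step adding the median widens the miss; the allowance is the greater distance from the median to an end of the span, so a step past the end nearer the median may still lie within it. This step is itself among the 120 steps counted.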